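Which bonds have to be made and broken in `C#C[CH:3]([CH:9]=C)[NH:5][CH:8]=O>>C=[CH:9][CH:8]=O.[H]/[N:5]=[CH:3]\C#C`? C8-C9 forms, C9-C3 breaks and C8-N5 breaks, all in the same step, while C3-N5 rises to a double bond.

What does that do to the skeleton? C3 carries the ethynyl group, the vinyl group through C9, and N5. N5 in turn carries its hydrogen and the formyl carbon C8. The one molecule becomes two. In `C=[CH:9][CH:8]=O`, C9 is bonded to C8, and C8 has its double bond to oxygen on both sides of the arrow. In `[H]/[N:5]=[CH:3]\C#C`, C3 still bears the ethynyl group and is doubly bonded to N5. As drawn, C9 has its double bond to the terminal methylene on both sides, and the carbon-carbon triple bond stands untouched.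

At the saddle point, the reacting atoms C3, N5, C8 and C9 form a ring of four atoms. That saddle point and the minima on both sides of it were optimised at B3LYP-D3(BJ)/def2-SVP in the gas phase. Every other level in this text is a single point on those structures.

Two questions stay open. How far does the barrier differ from level to level? And what reaction energy does each level give? What follows is electronic energy at B3LYP-D3(BJ)/def2-SVP in the gas phase wherever nothing else is named, with each barrier counted from the minimum at the reactant end of the path.

Three other levels stand beside the geometry's own. The first of them shares its basis set with the geometry's own level. What does going there do to the barrier? In electronic energy in the gas phase, the change from B3LYP-D3(BJ)/def2-SVP to B3LYP/def2-SVP//B3LYP-D3(BJ)/def2-SVP moves the barrier, counted from the minimum at the reactant end of the path, by 0.5 kcal/mol, which counts as about the same.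

The remaining two share a different basis set, and each has a functional of its own. Going on to the first of this pair, in electronic energy in the gas phase, the change from B3LYP-D3(BJ)/def2-SVP to M06-2X/def2-TZVP//B3LYP-D3(BJ)/def2-SVP raises the barrier, counted from the minimum at the reactant end of the path, by 4.3 kcal/mol. The second of the pair is the third level of the series, and for it, in electronic energy in the gas phase, the change from B3LYP-D3(BJ)/def2-SVP to ωB97M-V/def2-TZVP//B3LYP-D3(BJ)/def2-SVP raises the barrier, counted from the minimum at the reactant end of the path, by 4.5 kcal/mol.

How high, then, is the barrier at each level, taken in the same order? Keeping the structures of the saddle point and of the minima on both sides as B3LYP-D3(BJ)/def2-SVP gave them, the barrier in electronic energy above the minimum at the reactant end of the path in the gas phase is 91.5 kcal/mol at B3LYP-D3(BJ)/def2-SVP, 92.0 kcal/mol at B3LYP/def2-SVP, 95.8 kcal/mol at M06-2X/def2-TZVP and 96.0 kcal/mol at ωB97M-V/def2-TZVP.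

The second question concerns the two ends of the path. Starting again from the geometry's own level, the step comes with a reaction energy of 29.0 kcal/mol in electronic energy between the minima at the two ends of the path at B3LYP-D3(BJ)/def2-SVP in the gas phase. Beside it stands a reaction energy of 26.7 kcal/mol in electronic energy between the minima at the two ends of the path at B3LYP/def2-SVP//B3LYP-D3(BJ)/def2-SVP in the gas phase. Next comes a reaction energy of 29.8 kcal/mol in electronic energy between the minima at the two ends of the path at M06-2X/def2-TZVP//B3LYP-D3(BJ)/def2-SVP in the gas phase. The series closes with a reaction energy of 29.1 kcal/mol in electronic energy between the minima at the two ends of the path at ωB97M-V/def2-TZVP//B3LYP-D3(BJ)/def2-SVP in the gas phase.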